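Start with what you can read off the drawing. The azide `C=C[N:6]=[N+:3]=[N-:5]` carries a vinyl group on N6, while N5 at the other end of the chain bears no group at all. The alkyne `Fc1cccc([C:8]#[CH:9])c1` has a meta-fluorophenyl ring on C8 and a single hydrogen on C9. So each molecule has one substituted end and one bare end.

How can these two meet? In two ways, and each way makes two new bonds and closes a five-membered ring. All three nitrogens of the azide and both carbons of the triple bond end up in that ring. On the substituted carbon at substituted nitrogen path, drawn as `C=C[N:6]=[N+:3]=[N-:5].Fc1cccc([C:8]#[CH:9])c1>>C=C[n:6]1[n:3][n:5][cH:9][c:8]1-c1cccc(F)c1`, N6-C8 forms and N5-C9 forms, and the product `C=Cn1nncc1-c1cccc(F)c1` has the aryl-bearing carbon beside the vinyl-bearing nitrogen. On the substituted carbon at terminal nitrogen path, drawn as `C=C[N:6]=[N+:3]=[N-:5].Fc1cccc([C:8]#[CH:9])c1>>C=C[n:6]1[n:3][n:5][c:8](-c2cccc(F)c2)[cH:9]1`, N6-C9 forms and N5-C8 forms, and the product `C=Cn1cc(-c2cccc(F)c2)nn1` has the hydrogen-bearing carbon beside the vinyl-bearing nitrogen.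

What would one expect from these structures alone? The forecaster reasoned that the aryl ring would polarise the triple bond and leave C9 the more electron-rich site. It reasoned, mistakenly, that N5 would carry the larger share of the donor character, which in an azide belongs to the substituted nitrogen, here N6. On that premise, the forecaster judged that pairing N5 with C8 and N6 with C9 would be the better electronic match. The forecaster expected that an aryl ring beside the vinyl group would twist and bring a small repulsive cost. The forecaster expected that the substituted carbon at terminal nitrogen path would have the lower barrier, and it guessed a size for the gap.

Here the level is ωB97M-V/def2-TZVP//B3LYP-D3(BJ)/def2-SVP in the gas phase, energies are told in electronic energy and a barrier is measured from the separated molecules, save where something else is named. The blind forecast that the substituted carbon at terminal nitrogen path would have the lower barrier does not hold: the barrier in electronic energy above the separated molecules at ωB97M-V/def2-TZVP//B3LYP-D3(BJ)/def2-SVP in the gas phase on the substituted carbon at substituted nitrogen path, 19.9 kcal/mol, is lower than that on the substituted carbon at terminal nitrogen path, 21.5 kcal/mol. As for the size of the gap, the blind forecast of 1.2 kcal/mol for the gap by which the substituted carbon at terminal nitrogen path would lie below the other, both barriers taken in electronic energy above the separated molecules at ωB97M-V/def2-TZVP//B3LYP-D3(BJ)/def2-SVP in the gas phase, came out 2.8 kcal/mol too large.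

Now state the result plainly for yourself. In the calculation, the barrier in electronic energy above the separated molecules at ωB97M-V/def2-TZVP//B3LYP-D3(BJ)/def2-SVP in the gas phase of the substituted carbon at terminal nitrogen path lies 1.6 kcal/mol above that of the substituted carbon at substituted nitrogen path. Of the two, the substituted carbon at substituted nitrogen path is favoured over the substituted carbon at terminal nitrogen path, of the paths computed.

What do the two transition states look like? Which bonds should you watch there? The two that form, in each path. Bond orders are Wiberg bond orders in the IAO basis and charges are IAO charges, at B3LYP-D3(BJ)/def2-SVP. Start with the path where the aryl-bearing carbon meets the vinyl-bearing nitrogen. There, N6-C8 at the transition state of the substituted carbon at substituted nitrogen path, 2.27 Å, is longer than N5-C9, 2.10 Å. Now take the other path, where the aryl-bearing carbon meets the bare end of the azide. Here, N5-C8 at the transition state of the substituted carbon at terminal nitrogen path, 2.22 Å, is longer than N6-C9, 2.18 Å. How do its two bonds compare in progress? At the transition state of the substituted carbon at terminal nitrogen path, N6-C9 and N5-C8 are about equally far along. And where do the saddle points stand on the way from the separated molecules to the ring? The transition state is early in both paths.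

Next, ask about the atoms of the azide that take the new bonds. In the calculation, the two paths are about the same in the charge on N6 and the charge on N5, all at the transition state. Then look at the two alkyne carbons, where you can set the paths side by side. The optimised structure has a charge of 0.00 e on C8 at the transition state of the substituted carbon at substituted nitrogen path and a charge of -0.20 e on C9. Its rival has a charge of -0.17 e on C9 at the transition state of the substituted carbon at terminal nitrogen path and a charge of -0.05 e on C8.

Now look past the saddle points to the finished rings. Between the two products, the reaction energy in electronic energy between the separate, relaxed molecules of the two sides at ωB97M-V/def2-TZVP//B3LYP-D3(BJ)/def2-SVP in the gas phase on the substituted carbon at terminal nitrogen path, -73.2 kcal/mol, is lower than that on the substituted carbon at substituted nitrogen path, -70.8 kcal/mol.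

Before you leave the case, set one more pair of barriers side by side. The barrier in electronic energy above the separated molecules at B3LYP-D3(BJ)/def2-SVP in the gas phase on the substituted carbon at terminal nitrogen path, 15.2 kcal/mol, is higher than that on the substituted carbon at substituted nitrogen path, 13.5 kcal/mol.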